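Start with the groups at the reacting atoms in `[CH2:2]=[CH2:5].C=C[CH:7]([OH:4])[CH3:3]>>C=C[CH:7]=[O:4].[CH3:2][CH2:5][CH3:3]`: C7 carries a vinyl group, the hydroxyl oxygen O4 with its hydrogen H4, the methyl carbon C3 and one further hydrogen, while C2 and C5 carry two hydrogens each. The bonds that change in this step: a carbon-carbon bond forms, a carbon-hydrogen bond forms, a carbon-carbon bond breaks, a hydrogen-oxygen bond breaks, a carbon-oxygen single bond becomes a double bond and a carbon-carbon double bond becomes a single bond; the members of its class, steps that start from two molecules, drawn from a public data set and recomputed here, share this pattern. For the class it counts which bonds change and which of them share an atom, nothing else in the molecules; no member has more than 10 non-hydrogen atoms.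

One molecule is ethene, with C2 and C5 joined by a double bond. The other is a secondary alcohol, and C7 is its carbinol carbon. On the alcohol side, two single bonds are lost: H4-O4 breaks and C3-C7 breaks. C2-H4 forms at one end of ethene and C5-C3 forms at the other, and C5-C2 drops to a single bond. C7-O4 rises to a double bond. At the saddle point, C2, C5, C3, C7, O4 and H4 form a ring of six atoms. The products are propenal and propane. New in propenal is the carbonyl group, with C7 now bearing the vinyl group, one hydrogen and a doubly bound O4. New in propane are the bonds from the former ethene carbons: C2 is a methyl end bearing the former H4, and C5 is the central carbon bearing C3.

Both barriers count from the separated molecules, at B3LYP-D3(BJ)/def2-SVP in the gas phase, with geometries and harmonic frequencies of that level; in this class two molecules meet at the saddle point. No vibration is ever at rest; what all of them keep at absolute zero is the zero-point energy, and its change enters the barrier. In electronic energy the barrier is 75.5 kcal/mol, with zero-point energy 72.0 kcal/mol: this step's correction comes to -3.5 kcal/mol. 67 steps of the class are counted: their median correction is -2.2 kcal/mol, and four of five run from -3.3 kcal/mol to -1.3 kcal/mol; this step's correction lies under that range. With 2.2 kcal/mol taken off, the electronic barrier met the barrier with zero-point energy within 1.1 kcal/mol in at least four of five counted steps; the same serves for a further step of the class. What the median correction gives here, 73.3 kcal/mol, misses the computed 72.0 kcal/mol by 1.3 kcal/mol: outside the margin.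

How often such an estimate holds was counted on some computed cases of the class; for further cases it may hold less often.

B3LYP-D3(BJ)/def2-SVP puts this step's electronic barrier too low: on the same geometries ωB97M-V/def2-TZVP gives 87.2 kcal/mol.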